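`CCC[N-:5]/[N+:2](C)=[N:6]/C.Cl[C:3]#[CH:1]>>CCC[N:5]1[N:2](C)[N:6](C)[C:3](Cl)=[CH:1]1`

`C/[N:6]=[N+:2](\C)[N-:5]c1c(F)c(F)c(F)c(F)c1F.Cl[C:3]#[CH:1]>>C[N:6]1[N:2](C)[N:5](c2c(F)c(F)c(F)c(F)c2F)[CH:1]=[C:3]1Cl`

The pair shown is made of two reactions of a single class: each time, from left to right as drawn, a 1,3-dipolar cycloaddition of an azimine to an alkyne.

The single change between the two structures is the group on N5: a propyl group in the propyl member, a pentafluorophenyl group in the pentafluorophenyl member. On the left-hand side of each reaction stand two molecules. One is the azimine, an open chain of three nitrogen atoms, N5, N2 and N6, with a formal negative charge on N5, a formal positive charge on N2, and a methyl group on each of N2 and N6. The other is the alkyne, whose C3 carries chlorine and whose C1 carries hydrogen. On the right-hand side of each reaction stands one neutral molecule with a five-membered ring of N5, N2, N6, C3 and C1. Two bonds form, the same in both members: N6-C3 and N5-C1. No bond is lost outright. N6-N2, a double bond on the left-hand side, drops to a single bond, and C3-C1, a triple bond on the left-hand side, is a double bond on the right-hand side. Attached directly to N5, the varied group sits on an atom whose bonds change: on the left-hand side at the charged end of the chain, on the right-hand side on the ring atom between N2 and C1.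

Lower means further towards the negative; at 1.0 kcal/mol or less apart, two reaction energies are too close to call; gas phase and electronic energy are common to the four reaction energies; one definition serves both members: right-hand side less left-hand side, taken between the separate, relaxed molecules of the two sides; the four numbers rest on the structures optimised at B3LYP-D3(BJ)/def2-SVP.

At B3LYP-D3(BJ)/def2-SVP, -59.2 kcal/mol is computed as the reaction energy of the propyl member, -59.1 kcal/mol as that of the pentafluorophenyl member, 0.1 kcal/mol from each other: no lower member is named.

Taken at B3LYP-D3(BJ)/def2-TZVP, the reaction energy is -51.5 kcal/mol in the propyl member's case and -49.9 kcal/mol in the pentafluorophenyl member's; the two differ by 1.6 kcal/mol, with the propyl member the lower.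

Run the pentafluorophenyl member's reaction forwards and the propyl member's backwards, on paper: the energy of that exchange is the pentafluorophenyl member's reaction energy less the propyl member's.

Between B3LYP-D3(BJ)/def2-SVP and B3LYP-D3(BJ)/def2-TZVP the shifts in reaction energy are +7.7 kcal/mol for the propyl member, +9.2 kcal/mol for the pentafluorophenyl member; the difference between the two changes by 1.5 kcal/mol, from +0.1 kcal/mol to +1.6 kcal/mol.

For 570 counted pairs from 377 reactions of the class, this change of level shifts a reaction energy by 9.5 kcal/mol and the difference within a pair by 1.1 kcal/mol, median sizes; in eight pairs out of ten the difference changes by at most 1.8 kcal/mol; a lower member can be named at B3LYP-D3(BJ)/def2-SVP in 447 pairs: at B3LYP-D3(BJ)/def2-TZVP the same member is lower in 411, the other in none, and the call is too close in 36; the pairs counted for the class include this pair.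

In the case of one more pair from this class, the difference at B3LYP-D3(BJ)/def2-SVP is kept as the estimate at B3LYP-D3(BJ)/def2-TZVP, with 1.8 kcal/mol either way covering eight cases out of ten; the lower member stays the lower in 411 of 447 pairs that can be ranked; for a single reaction energy the median shift is 9.5 kcal/mol: at least twice a difference's 1.1 kcal/mol; the accuracy of either level is not what these counts test.

Carried over unchanged, this pair's difference would be off by 1.5 kcal/mol, within the 1.8 kcal/mol allowed; no ranking can be given at B3LYP-D3(BJ)/def2-SVP; at B3LYP-D3(BJ)/def2-TZVP the propyl member is the lower.

How often such an estimate holds was counted on some computed cases of the class; for further cases it may hold less often.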